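`c1ccc([C:4]#[N+:2][CH2-:5])cc1.CC[C:7]#[CH:3]>>CC[C:7]1=[CH:3][CH2:5][N:2]=[C:4]1c1ccccc1`

`CC[C:4]#[N+:2][CH2-:5].CC[C:7]#[CH:3]>>CC[C:4]1=[N:2][CH2:5][CH:3]=[C:7]1CC`

The two reactions shown share their class: either one, taken from left to right as drawn, is a 1,3-dipolar cycloaddition of a nitrile ylide to an alkyne.

The phenyl member and the ethyl member have the same alkyne on the left-hand side, a terminal one with an ethyl group on C7 and a hydrogen on C3. Beside it stands a nitrile ylide in each case, built on the same three-atom chain of C4, N2 and C5. C4 is the nitrile carbon, N2 carries the formal positive charge, and C5 is a methylene end with the formal negative charge.

On the right-hand side of each reaction stands one neutral molecule with a five-membered ring. Its ring runs from C4 through N2, C5, C3 and C7 and back to C4. The two new bonds are C4-C7 and C5-C3. No bond is gone outright. C7-C3, a triple bond on the left-hand side, is a double bond in the ring, and the carbon-nitrogen triple bond of the ylide is a double bond there as well.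

The one group changed is the group on C4: phenyl in the phenyl member, ethyl in the ethyl member. On both sides of each reaction it sits directly on C4, an atom whose bonds change.

Right-hand side less left-hand side, taken between the separate, relaxed molecules of the two sides: that is either member's reaction energy; lower means more negative or less positive, and a lower member is named only where the two differ by more than 1.0 kcal/mol; structures are not part of the comparison: reactants and products are the gas-phase ones in both media; the level B3LYP-D3(BJ)/def2-SVP and electronic energy are common to the four reaction energies.

The phenyl member has a reaction energy of -90.7 kcal/mol in the gas phase, the ethyl member one of -93.3 kcal/mol, so that the ethyl member lies 2.6 kcal/mol lower.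

The phenyl member's reaction energy in a conductor-like polarizable continuum model of acetonitrile amounts to -89.6 kcal/mol, the ethyl member's to -91.9 kcal/mol; the ethyl member's reaction energy is the lower of the two, by 2.3 kcal/mol.

Subtracting the phenyl member's reaction energy from the ethyl member's gives the energy of a formal exchange: the ethyl member's reaction forwards, the phenyl member's backwards.

The step from the gas phase to the conductor-like model of acetonitrile changes the reaction energy of the phenyl member by +1.1 kcal/mol and that of the ethyl member by +1.4 kcal/mol; with its sign, the difference is -2.6 kcal/mol before and -2.3 kcal/mol after the change, 0.3 kcal/mol apart.

From 305 reactions of this class 330 pairs were formed and counted: the median sizes are 1.0 kcal/mol for the shift of a reaction energy and 0.3 kcal/mol for the change of a difference; in eight pairs out of ten the change stays at 0.6 kcal/mol or less; a lower member is named in the gas phase in 193 pairs; in the conductor-like model of acetonitrile that member stays lower in 177, gives way in none, and the call is too close in 16; this pair is one of the pairs counted for the class.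

In the case of one more pair from this class, the difference in the conductor-like model of acetonitrile can be put equal to the one in the gas phase, a rule that is off by 0.6 kcal/mol or less eight times out of ten; the lower member stays the lower in 177 of 193 pairs that can be ranked; one reaction energy alone shifts by 1.0 kcal/mol in the median, at least double the 0.3 kcal/mol of a difference; whether the continuum model is right in itself, these counts do not say.

Carried over unchanged, this pair's difference would be off by 0.3 kcal/mol, within the 0.6 kcal/mol allowed; the ethyl member stays the lower member, in the gas phase and in the conductor-like model of acetonitrile.

How often such an estimate holds was counted on some computed cases of the class; for further cases it may hold less often.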